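`CS[C:4](=[S:8])[O:3][CH2:5][CH2:6]CC#N>>CS[C:4]([SH:8])=[O:3].N#CC[CH:6]=[CH2:5]`

`CS[C:4](=[S:8])[O:3][CH2:5][CH2:6]c1cccc(C#N)c1>>CS[C:4]([SH:8])=[O:3].N#Cc1cccc([CH:6]=[CH2:5])c1`

One class holds both reactions shown: taken from left to right as drawn, either one is a Chugaev elimination.

The single change between the two: the group on C6, a cyanomethyl group in the cyanomethyl member and a 3-cyanophenyl group in the 3-cyanophenyl member. Left-hand side, each member: one molecule. C4 is bound to S8 by a double bond, and also to a methylthio group and to O3. O3 carries C5, a methylene carbon, and C5 carries C6, which holds H6 and the group. Right-hand side, each member: two molecules. One is shared by both members: C4 has O3 as a carbonyl oxygen, and S8 carries the former H6. The other is an alkene with C5 as its methylene end and C6 bearing the group.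

Bond changes, the same in both members: H6-S8 is the new bond. H6-C6 and C5-O3 are gone. C6-C5 rises to a double bond, O3-C4 rises to a double bond, and C4-S8 drops to a single bond.

The group sits directly on C6 on both sides, so it is on an atom whose bonds change. In the cyanomethyl member, one methylene carbon lies between C6 and the cyano group. In the 3-cyanophenyl member, a six-membered carbon ring is attached at C6, with three ring carbons between C6 and the cyano group.

Which member has the lower, that is the more negative, reaction energy is said only for differences above 1.0 kcal/mol; in the solvent model no structure is relaxed again: reactants and products stand as optimised in the gas phase; only the medium changes; the reaction energies stay electronic and at B3LYP-D3(BJ)/def2-SVP; either member's reaction energy is a difference between the separate, relaxed molecules of the two sides: right-hand side less left-hand side.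

The cyanomethyl member's reaction energy in the gas phase amounts to 16.0 kcal/mol, the 3-cyanophenyl member's to 13.8 kcal/mol: the 3-cyanophenyl member is lower in reaction energy by 2.2 kcal/mol.

The reaction energies in a conductor-like polarizable continuum model of toluene are 15.6 kcal/mol (the cyanomethyl member) and 13.1 kcal/mol (the 3-cyanophenyl member): a difference of 2.5 kcal/mol, and the 3-cyanophenyl member lies lower.

Run the 3-cyanophenyl member's reaction forwards and the cyanomethyl member's backwards, on paper: the energy of that exchange is the 3-cyanophenyl member's reaction energy less the cyanomethyl member's.

On going from the gas phase to the conductor-like model of toluene the reaction energy of the cyanomethyl member shifts by -0.4 kcal/mol, the one of the 3-cyanophenyl member by -0.7 kcal/mol; the difference was -2.2 kcal/mol and becomes -2.5 kcal/mol: a change of 0.3 kcal/mol.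

Within the class (124 counted pairs from 141 reactions), signs aside, the median is 0.8 kcal/mol for a reaction energy's shift and 0.3 kcal/mol for a difference's change, and 0.6 kcal/mol bounds the change in eight pairs out of ten; a lower member is named in the gas phase in 96 pairs; in the conductor-like model of toluene that member stays lower in 90, gives way in none, and the call is too close in 6; the pairs counted for the class include this pair.

For a pair of the class that was not counted, take the difference in the conductor-like model of toluene to be its value in the gas phase: within 0.6 kcal/mol of that value eight times out of ten; of the 96 ranked pairs the ranking survives in 90; single reaction energies are shifted at least twice as much, 0.8 kcal/mol against 0.3 kcal/mol in the median; the counts compare one setting with the other and give no verdict on the continuum model.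

In this pair the difference changes by 0.3 kcal/mol, within the rule's 0.6 kcal/mol; in the gas phase as in the conductor-like model of toluene, the lower reaction energy belongs to the 3-cyanophenyl member.

How often such an estimate holds was counted on some computed cases of the class; for further cases it may hold less often.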